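In the reactant `C[C@@H]1[O:4][C@@H:2]1[CH:8](C)C` a three-membered ring is made of the oxygen O4 and two carbons. One ring carbon carries a methyl group. The other, C2, carries the hydrogen H2 and the isopropyl group, whose central carbon is C8. C8 in turn bears two methyl groups and a hydrogen of its own.

What has to happen can be read from the products, `C[C@@H]1[O+:4]=[C-:2]1` and `C[CH2:8]C`. C8-C2 breaks and C2-H2 breaks, while C8-H2 forms. The isopropyl group thereby leaves as propane. C2 stays in the ring with only two neighbours, drawn with a negative formal charge beside a positive O4. The atoms C2, H2 and C8 make up a three-membered ring at the transition state, and O4 stands outside it.

What would one expect from these structures alone? The forecaster reasoned from the reverse direction, the insertion of a divalent ring carbon into a bond between carbon and hydrogen of propane. It reasoned that in such an insertion the hydrogen moves over while the carbon-carbon bond is still long. Read forward, the forecaster expected the bond to the isopropyl carbon to stretch and the hydrogen shift to come as a second phase, so that the path would run in two stages over one saddle point. Within the shift, the forecaster thought that C2-H2 must loosen before H2 is caught by C8. On the cost, the forecaster argued that two strong bonds are given up for one new bond and that the divalent carbon left behind should be poor in stability. The forecaster concluded that the barrier should be very costly and that the transition state would be late.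

Two conventions come before the numbers. For what follows, by bond order is meant the Wiberg bond order in the IAO basis. Likewise, energies are given in electronic energy at B3LYP-D3(BJ)/def2-SVP in the gas phase, unless something else is named, and a barrier is counted from the minimum at the reactant end of the path.

Where do H2 and C8 stand close to the top of the climb? In the calculation, 25% into the stretch of the path in which the bonds change, the electronic energy at B3LYP-D3(BJ)/def2-SVP in the gas phase stands at 88.8 kcal/mol above the minimum at the reactant end of the path; C8-H2 is 1.64 Å long (bond order 0.12), C2-H2 is 1.11 Å long (0.81), C8-C2 is 2.29 Å long (0.65).

How high is the top itself? The path's summit corresponds to a barrier in electronic energy above the minimum at the reactant end of the path at B3LYP-D3(BJ)/def2-SVP in the gas phase that comes to 89.0 kcal/mol. A single-point energy on the same geometry yields a barrier in electronic energy above the minimum at the reactant end of the path at ωB97M-V/def2-TZVP//B3LYP-D3(BJ)/def2-SVP in the gas phase that comes to 95.9 kcal/mol. On the height, the blind forecast of 82.0 kcal/mol for the barrier in electronic energy above the minimum at the reactant end of the path at B3LYP-D3(BJ)/def2-SVP in the gas phase came out 7.0 kcal/mol too low.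

Where along the bond changes does this summit lie? The transition state lies at 26% of the stretch of the path in which the bonds change. The blind forecast that the transition state would be late does not hold: judged by how far the bond changes have come, the transition state is early.

The next thing to look at is the hydrogen H2 on the far side of the summit, together with the gap between C8 and C2. There, 50% into the stretch of the path in which the bonds change, the electronic energy at B3LYP-D3(BJ)/def2-SVP in the gas phase stands at 73.7 kcal/mol above the minimum at the reactant end of the path; C8-H2 is 1.12 Å long (bond order 0.69), C2-H2 is 1.48 Å long (0.25), C8-C2 is 2.55 Å long (0.21).

Does the path fall into separate phases? As to its shape, the blind forecast that the path would run in two stages does not hold: the path has a single stage.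

What remains is the sequence within the hydrogen shift. The computed path says that C2-H2 reaches half of its change at 34% of the stretch of the path in which the bonds change, and that C8-H2 reaches half of its change at 35% of that stretch. Concerning these two bonds, the blind forecast that C2-H2 would change before C8-H2 along the path stays open: the calculation does not settle it.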